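How far along its path does the saddle point of this silyl shift lie, and does the step stand with the others of its class?

The answer begins with the bonds to be made and broken, and those are read off the reaction as drawn: `c1ccc([C:7]2=[CH:6][CH:8]=[CH:5][C@@H:4]2[SiH3:1])cc1>>c1ccc([C:7]2=[CH:4][C@@H:5]([SiH3:1])[CH:8]=[CH:6]2)cc1`.

As drawn, from left to right, this step is a [1,5]-sigmatropic shift of a silyl group around a cyclopentadiene ring.

Si1-C5 is the new bond, and Si1-C4 is the bond that breaks. These two are the bonds at silicon that appear and vanish. The other four bonds that change are bonds of the ring, where each keeps its two atoms and changes its order.

Now look at the reactant, `[SiH3:1][C@H:4]1[CH:5]=[CH:8][CH:6]=[C:7]1c1ccccc1`. Its ring has five carbons, and going round it you meet C4, C5, C8, C6 and C7, with C7 joined back to C4. C4 is the one saturated ring carbon, and it bears the silyl group and one hydrogen. The double bonds of the reactant stand between C5 and C8 and between C6 and C7. C7 bears the phenyl group and is a neighbour of C4, which places the silyl group beside the phenyl-bearing carbon at the start. C5 is the other neighbour of C4, and it carries one hydrogen, as do C8 and C6.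

Then look at the product, `[SiH3:1][C@H:5]1[CH:8]=[CH:6][C:7](c2ccccc2)=[CH:4]1`. The ring still has its five carbons, and the saturated carbon is now C5, which bears the silyl group along with its own hydrogen. C4 has kept its hydrogen and has given up silicon. C4-C7 rises to a double bond, and C8-C6 rises to a double bond. C5-C8 drops to a single bond, and C6-C7 drops to a single bond. The phenyl group stays on C7 in both structures, and C4 now stands between C7 and the silyl-bearing carbon. C5 has C4 and C8 as its ring neighbours, and each of these carries one hydrogen. Silicon bears three hydrogens at both ends, and C4 and C5 are neighbours at both ends. That is the whole change from one end of the path to the other.

How far a bond has come means the share that it has made of its change in Wiberg bond order between the path's two ends; energies are electronic, at B3LYP-D3(BJ)/def2-SVP, in the gas phase, counted from the minimum at the reactant end of the path.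

The step has a barrier of 14.7 kcal/mol and a reaction energy of +1.7 kcal/mol.

The saddle point has Si1-C5 at 2.14 Å (bond order 0.45) and Si1-C4 at 2.15 Å (bond order 0.42).

At the saddle point the two forming and breaking bonds have come 52% of their way on the mean; its class, 152 steps computed alike, has a median of 51%, with eight of ten from 49% to 54%: this step lies inside that span.

Halved at the median of their reaction energies, +1.4 kcal/mol, these steps show a median of 50% at the saddle points of the half with the lower reaction energies and of 52% in the other half: in this class the bonds have come less far at the saddle points of the steps with the lower reaction energies; this step is of the half with the higher reaction energies.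

Its class beside two others computed alike, in the order of their median reaction energies; each gives that median and the median of how far the bonds have come at the saddle points: a 1,3-dipolar cycloaddition of an azomethine ylide to an alkene, 258 steps: -43.0 kcal/mol, 27%; a ring closure of an alpha-diazoimine to a 1,2,3-triazole, 54 steps: -22.4 kcal/mol, 20%; this step's class, 152 steps: +1.4 kcal/mol, 51%.

A next step of this step's class has 3 points to allow for around the class's median: eight of ten or more of its steps keep within that; less far the lower that next step's reaction energy.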